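We start with what the forecaster could see: the structures, the bonds that change, the level and the medium, and no number from the calculation. Let us put the step on the board as drawn: `[CH2:1]=[NH+:3][CH2-:4].CC(C)[C:7]1=[CH:2]CCC1>>CC(C)[C@:7]12CCC[C@H:2]1[CH2:4][NH:3][CH2:1]2`. As drawn, from left to right, this step is a 1,3-dipolar cycloaddition of an azomethine ylide to an alkene. The group on the reacting carbon of the ring sits under the dipole's middle atom, and the ring that holds the reacting double bond points away from that atom. To name the pair on the board, partner A is `[CH2:1]=[NH+:3][CH2-:4]`, which bears C1, N3 and C4, and partner B is `CC(C)[C:7]1=[CH:2]CCC1`, which bears C2 and C7.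

We read the drawing atom by atom, taking our time. In partner A, N3 stands between the two carbons C1 and C4, the formal charges sit on N3 and C4, and C1 is joined to N3 by a double bond. In partner B, C7 carries the isopropyl group, C2 carries one hydrogen, and both belong to a ring of five carbons. The two bonds that form are C1-C7 and C4-C2. C7-C2 drops to a single bond. C1-N3 drops to a single bond too. The new ring has five atoms, C1, N3, C4, C2 and C7, and it shares one edge with the old ring. In the drawn product N3 carries a hydrogen and no charge, and C7 has four carbon neighbours.

Now the reasoning from the structures alone. The forecaster reasoned that the alkene carried no activating group, so the ylide's own reactivity would have to set the height of the climb. It thought the unsubstituted dipole would be very reactive. The forecaster judged that differences between C7 and C2 should count as well. The forecaster concluded that the barrier should be moderate, above that of the parent ylide with a simpler alkene. The forecaster argued that C7 would be the harder end to reach because of its isopropyl group and its ring. It reasoned that C2 should be the easier end, with a single hydrogen facing the ylide. The forecaster expected C4-C2 to be clearly the shorter of the two forming bonds at the saddle point, and C1-C7 should stay long. The forecaster expected an early transition state as well, with both forming bonds still well above single-bond length.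

Now we turn to the calculation. Unless something else is named, an energy here is an electronic energy at ωB97M-V/def2-TZVP on geometries from B3LYP-D3(BJ)/def2-SVP in the gas phase and a barrier is counted from the complex of the two partners. We begin with the climb itself. The barrier in electronic energy above the complex of the two partners in the gas phase, always with the saddle point and the minima on both sides as optimised at B3LYP-D3(BJ)/def2-SVP, comes to 4.5 kcal/mol at B3LYP-D3(BJ)/def2-SVP, 6.3 kcal/mol at B3LYP-D3(BJ)/def2-TZVP, 6.5 kcal/mol at ωB97X-D/6-311+G(d,p), 5.9 kcal/mol at ωB97X-D/def2-SVP and 5.8 kcal/mol at ωB97M-V/def2-TZVP. The blind forecast of 14.0 kcal/mol for the barrier in electronic energy above the complex of the two partners at ωB97M-V/def2-TZVP//B3LYP-D3(BJ)/def2-SVP in the gas phase came out 8.2 kcal/mol too high. The other end of the path comes next, with a reaction energy that comes to -68.5 kcal/mol between the minima at the two ends of the path, in electronic energy at ωB97M-V/def2-TZVP//B3LYP-D3(BJ)/def2-SVP in the gas phase.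

What do the frontier orbitals of the two partners look like? Partner A has the HOMO of partner A at -4.3 eV at B3LYP-D3(BJ)/def2-SVP and the LUMO of partner A at 0.1 eV at B3LYP-D3(BJ)/def2-SVP. Partner B has the HOMO of partner B at -6.3 eV at B3LYP-D3(BJ)/def2-SVP and the LUMO of partner B at 0.7 eV at B3LYP-D3(BJ)/def2-SVP. The gap from the HOMO of partner A to the LUMO of partner B at B3LYP-D3(BJ)/def2-SVP, 5.0 eV, is smaller than the gap from the HOMO of partner B to the LUMO of partner A at B3LYP-D3(BJ)/def2-SVP, 6.4 eV.

Let us go to the saddle point, which carries a single imaginary frequency of 287i cm-1. Looking at that motion, of the stretching of the two forming bonds in the imaginary mode, C1-C7 makes up 47%; of the stretching of the two forming bonds in the imaginary mode, C4-C2 makes up 53%. Take the bond to the carbon with the isopropyl group. The optimised structure has C1-C7 measuring 2.55 Å at the transition state. The forecast of 2.50 Å for C1-C7 came out 0.05 Å too short, which counts as a hit. Now the other new bond, the one to the carbon with the hydrogen. Here the structure has C4-C2 measuring 2.47 Å. The forecast of 2.20 Å for C4-C2 came out 0.27 Å too short. Set side by side, C1-C7 at the transition state, 2.55 Å, is longer than C4-C2, 2.47 Å. For scale, we write beside them C1-C7 measuring 1.57 Å at the product end of the path and C4-C2 measuring 1.55 Å.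

One convention before we go on: by bond order is meant the Wiberg bond order in the IAO basis, by charge the IAO charge, at B3LYP-D3(BJ)/def2-SVP. Partner A brings -0.38 e on C1 at the reactant end of the path and -0.37 e on C4. The same two atoms then show -0.31 e on C1 at the transition state and -0.29 e on C4. Partner B brings 0.01 e on C7 at the reactant end of the path and -0.16 e on C2. Its two atoms then show -0.02 e on C7 at the transition state and -0.18 e on C2.

How far have the bonds come? The two new ones stand at a bond order of 0.23 for C1-C7 and a bond order of 0.24 for C4-C2. The bonds of the partners show a bond order of 1.34 for C1-N3, a bond order of 1.61 for C7-C2 and a bond order of 1.35 for N3-C4. C1-C7 has made 23% of its change in bond order, and C4-C2 has made 24% of its change in bond order. C4-C2 and C1-C7 are about equally far along at the transition state, with a synchronicity of 0.97 at the transition state. Along the path the bonds change in one stage. The blind forecast that the transition state would be early holds: the transition state is early.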